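Which bonds have to be made and broken in `[CH:6]#[N+:1][CH2-:8].COC[C:5](C(F)F)=[O:4]>>COC[C@@:5]1(C(F)F)[CH:6]=[N:1][CH2:8][O:4]1`?

As drawn, from left to right, this step is a 1,3-dipolar cycloaddition of a nitrile ylide to a carbonyl group.

Two bonds have to be made: C6-C5 and C8-O4. Bond breaking is a separate matter, and the drawing has no atom leaving its partner. C5-O4 drops to a single bond, and the carbon-nitrogen triple bond of the ylide becomes a double bond.

What are the two molecules on the left? One is the nitrile ylide, a chain of three heavy atoms. C6 is its terminal carbon and carries one hydrogen, N1 carries the formal positive charge, and C8, a methylene end, carries the formal negative charge. The other molecule holds the carbonyl group, with C5 double-bonded to O4.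

What stands on the right? The right side holds one molecule without formal charges, a five-membered ring with one oxygen, one nitrogen and three carbons. Going round it from C5, the atoms are C6, N1, C8 and O4.

What sits at the reacting atoms? C5 carries a methoxymethyl group and a difluoromethyl group on both sides. On the product side it has four different neighbours and is drawn with one configuration. C8 is bound to both nitrogen and oxygen.

A reaction energy is the difference between the separate, relaxed molecules of the two sides; electronic energies in the gas phase are used throughout; one set of geometries, optimised at B3LYP-D3(BJ)/def2-SVP, serves both levels.

This step's reaction energy reads -60.3 kcal/mol at B3LYP-D3(BJ)/def2-SVP and -54.0 kcal/mol at B3LYP-D3(BJ)/def2-TZVP; that is a shift of +6.3 kcal/mol.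

In this class, with 51 steps counted, the shift has a median of +4.8 kcal/mol, eight of ten from +3.8 kcal/mol to +7.0 kcal/mol; this step, one of those counted, lies inside that span.

For a further step in this class, the class's rule gives that step's reaction energy at B3LYP-D3(BJ)/def2-TZVP as the one at B3LYP-D3(BJ)/def2-SVP plus 4.8 kcal/mol, allowing 2.2 kcal/mol (how far that span reaches from its median); the margin tells how well the one level can stand in for the other in this class, not how accurate either is.

For this step the rule yields -60.3 kcal/mol plus 4.8 kcal/mol, that is -55.5 kcal/mol; the value computed at B3LYP-D3(BJ)/def2-TZVP is -54.0 kcal/mol; the difference, 1.5 kcal/mol, is inside the margin. B3LYP-D3(BJ)/def2-TZVP puts this step's reaction energy too high: on the same geometries ωB97M-V/def2-TZVP gives -65.0 kcal/mol.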